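The forecaster thought at once of a four-electron ring closure on seeing `C/[CH:2]=[C:5](\N)[CH:7]=[C:8](O)O` next to `C[C@@H:2]1[C:8](O)(O)[CH:7]=[C:5]1N`. The chain runs from C2 through C5 and C7 to C8. C2 carries a methyl group, C5 an amino group, and C8 two hydroxyl groups. In the product C8-C2 forms, so a ring of four carbons closes. C5-C2 drops to a single bond, C8-C7 drops to a single bond, and C5-C7 rises to a double bond.

The forecaster reasoned that closing an open conjugated diene to a four-membered ring would cost energy. It reasoned that the forward barrier should therefore be high. The amino group was thought to steady the open chain through conjugation, and the forecaster judged that this would count slightly against closure. The forecaster argued that the oxygen lone pairs at the dihydroxy terminus would give up their conjugation with the diene on closure. The methyl group, in the forecaster's view, would matter only slightly. The forecaster concluded that the substituents would change this basic picture only slightly, and it reasoned that they should take the barrier slightly below that of an unsubstituted chain.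

On the geometry, the forecaster reasoned that a step costing energy should have a transition state resembling the product. It expected the two chain ends to be turned toward each other already, with the new bond fairly short at the saddle point. Its place on the path was expected to be late.

Now to the calculation, geometry before energy. It finds that the path has a single stage, and the saddle point has a single imaginary frequency of 437i cm-1. The chain ends there show C8-C2 at 2.20 Å at the transition state, and the closed ring has C8-C2 at 1.59 Å at the product end of the path.

A word on how bonding is counted: the bond orders are of Wiberg's kind, in the IAO basis and the charges are IAO charges, at B3LYP-D3(BJ)/def2-SVP. The calculation gives a bond order of 0.45 for C8-C2 at the transition state, and C8-C2 stands at 47% of its change in bond order. Around the rest of the ring it gives a bond order of 1.22 for C8-C7, a bond order of 1.45 for C5-C7 and a bond order of 1.25 for C5-C2. For the charges on the two ends, the calculation gives a charge of 0.43 e on C8 at the reactant end of the path and a charge of -0.30 e on C2. At the saddle point it gives a charge of 0.43 e on C8 at the transition state and a charge of -0.26 e on C2.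

What does the closure cost? A convention comes with the energies: unless something else is named, an energy here is an electronic energy at ωB97M-V/def2-TZVP on geometries from B3LYP-D3(BJ)/def2-SVP in the gas phase, and a barrier is counted from the minimum at the reactant end of the path. The calculation gives a 41.7 kcal/mol barrier in electronic energy above the minimum at the reactant end of the path at ωB97M-V/def2-TZVP//B3LYP-D3(BJ)/def2-SVP in the gas phase. For the step as a whole it gives a reaction energy of 9.5 kcal/mol in electronic energy between the minima at the two ends of the path at ωB97M-V/def2-TZVP//B3LYP-D3(BJ)/def2-SVP in the gas phase.

That leaves the three items the forecaster committed to. On the barrier: the blind forecast of 42.0 kcal/mol for the barrier in electronic energy above the minimum at the reactant end of the path at ωB97M-V/def2-TZVP//B3LYP-D3(BJ)/def2-SVP in the gas phase came out 0.3 kcal/mol too high, which counts as a hit. On the length of the new bond: the blind forecast of 2.15 Å for C8-C2 at the transition state came out 0.05 Å too short, which counts as a hit. On the place of the saddle point along the path: the blind forecast that the transition state would be late does not hold: the saddle point is central.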